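Notes for later, on one azide and one alkene that can join in two ways. Start with the drawings. The azide is `Clc1ccccc1[N:9]=[N+:4]=[N-:5]`. N9 carries the aryl ring, N4 has the formal plus charge, and N5 is the open terminal nitrogen with the formal minus charge. The ring has a chlorine on the carbon next to the one that holds N9, an ortho position, so the chlorine sits close to the azide chain. The alkene is `COC(=O)[CH:1]=[CH2:2]`. C1 bears the methyl ester group and one hydrogen, and C2 is a methylene end with two hydrogens.

Two bonds must form, and the azide has two ends to offer, so there is a fork. One way is `Clc1ccccc1[N:9]=[N+:4]=[N-:5].COC(=O)[CH:1]=[CH2:2]>>COC(=O)[C@H:1]1[N:9](c2ccccc2Cl)[N:4]=[N:5][CH2:2]1`. Here N9-C1 forms and N5-C2 forms, and the path goes by the name substituted carbon at substituted nitrogen. The other way is `Clc1ccccc1[N:9]=[N+:4]=[N-:5].COC(=O)[CH:1]=[CH2:2]>>COC(=O)[C@@H:1]1[N:5]=[N:4][N:9](c2ccccc2Cl)[CH2:2]1`. Here N9-C2 forms and N5-C1 forms, and the name is substituted carbon at terminal nitrogen. Each product is a five-membered ring holding C1, C2, N9, N4 and N5. In each, C1-C2 drops to a single bond and N9-N4 drops to a single bond.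

What would one guess from the drawings alone? The forecaster reasoned that the filled orbital of the azide and the empty orbital of the alkene would control the pairing. The forecaster argued that the ester group would pull electron density out of the double bond and would put the larger lobe of the empty orbital on C2. The forecaster mistakenly reasoned that the filled azide orbital would be concentrated on N5, whereas its larger lobe is on the substituted nitrogen, N9. From that mistaken premise, the forecaster inferred that matching the large lobes would pair N5 with C2 and would leave N9 for C1. The aryl ring on N9 should work against this pairing near the ester group. The forecaster judged that the supposed orbital match would outweigh that effect. The forecaster expected that the path joining N9 to C1 and N5 to C2 would have the lower barrier.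

Energies are given in electronic energy at ωB97M-V/def2-TZVP//B3LYP-D3(BJ)/def2-SVP in the gas phase and a barrier is counted from the separated molecules, unless something else is named. The blind forecast that the substituted carbon at substituted nitrogen path would have the lower barrier does not hold: the barrier in electronic energy above the separated molecules at ωB97M-V/def2-TZVP//B3LYP-D3(BJ)/def2-SVP in the gas phase on the substituted carbon at terminal nitrogen path, 14.2 kcal/mol, and that on the substituted carbon at substituted nitrogen path, 14.3 kcal/mol, are about the same.

Now the saddle points themselves. Bond orders are Wiberg bond orders in the IAO basis and charges are IAO charges, at B3LYP-D3(BJ)/def2-SVP. At both transition states the reacting atoms form a ring of five atoms, and both are s-cis, with the oxygen of the non-reacting carbonyl group on the same side of its bond to C1 as the double bond. The transition state is early in both paths.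

How far have the new bonds come? For the path that joins N9 to C1, N9-C1 has covered 31% of the way to its product bond order at the transition state of the substituted carbon at substituted nitrogen path, and N5-C2 has covered 46% of the way to its product bond order. For the path that joins N9 to C2, N9-C2 has covered 41% of the way to its product bond order at the transition state of the substituted carbon at terminal nitrogen path, and N5-C1 has covered 34% of the way to its product bond order.

Back to the barriers for the verdict: the barrier in electronic energy above the separated molecules at ωB97M-V/def2-TZVP//B3LYP-D3(BJ)/def2-SVP in the gas phase of the substituted carbon at substituted nitrogen path and that of the substituted carbon at terminal nitrogen path lie 0.1 kcal/mol apart, which counts as about the same. The substituted carbon at terminal nitrogen path and the substituted carbon at substituted nitrogen path lie too close to name a winner.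

Charges next, azide end to begin with. The two paths are about the same in the charge on N9 and the charge on N5, all at the transition state. The alkene carbons are the place to look at next. The path that joins N9 to C1 has C1 with a charge of -0.16 e at the transition state of the substituted carbon at substituted nitrogen path and C2 with a charge of -0.25 e. The path that joins N9 to C2 has C1 with a charge of -0.21 e at the transition state of the substituted carbon at terminal nitrogen path and C2 with a charge of -0.21 e.

On the product side, the reaction energy in electronic energy between the separate, relaxed molecules of the two sides at ωB97M-V/def2-TZVP//B3LYP-D3(BJ)/def2-SVP in the gas phase on the substituted carbon at terminal nitrogen path, -29.6 kcal/mol, and that on the substituted carbon at substituted nitrogen path, -30.4 kcal/mol, are about the same. The final thing to note down is that the barrier in electronic energy above the separated molecules at B3LYP-D3(BJ)/def2-SVP in the gas phase on the substituted carbon at substituted nitrogen path, 8.3 kcal/mol, is lower than that on the substituted carbon at terminal nitrogen path, 9.8 kcal/mol.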